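Start with the bonds that form and break in this step, where an aryl bromide meets a copper methoxide complex: `COc1ccc(CSc2cc[c:1]([Br:2])c3nonc23)cc1.[Cu:3]<-1(<-[n]2ccc(cc2-c2cc(cc[n]12)C(C)(C)C)C(C)(C)C)[O:4]C>>[Cu:3]<-1([c:1]2ccc(SCc3ccc(cc3)OC)c3nonc23)([O:4]C)([Br:2])<-[n]2c(cc(C(C)(C)C)cc2)-c2cc(C(C)(C)C)cc[n]21`. As drawn, Cu3-C1 and Cu3-Br2 form while C1-Br2 breaks. What happens here is the cleavage of an aryl-halogen bond at a neutral copper complex, an oxidative addition.

Look first at the organic partner. C1 sits on a benzene ring fused to an oxadiazole, and that same benzene ring carries a sulfur atom with a methoxybenzyl group at its end. Neither the sulfur group nor the oxadiazole takes part in the change, and you find both intact in the end drawing. OrbMol v2 (a neural network potential) provided both geometries and energies.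

Now turn to the metal. What sits on it before anything happens? In the starting complex Cu3 holds di-tert-butylbipyridine and methoxide. Both ring nitrogens of the bipyridine sit on the copper, and they stay there all the way through. In the end drawing, you find C1 and Br2 on Cu3 beside them.

The drawing leaves some questions open, and you can take them in turn. Is the aryl halide already on the copper? The aryl halide is not yet bound to Cu3 at the start, and its approach is part of the climb. Do the partners begin as separate species? At the start the two molecules make up one complex.

Next, follow the moving atoms. How far does the old bond stretch? At the transition state C1-Br2 is 2.13 Å; it is 1.88 Å in the reactant form and 2.93 Å in the product form. What happens to the new contacts after the saddle point? Cu3-C1 runs from 2.00 Å at the saddle point to 1.88 Å in the product form. Cu3-Br2 runs from 2.38 Å at the transition state to 2.31 Å in the product form. And how does the shape around the copper change? The angle C1-Cu3-Br2 goes from 57° in the transition state to 88° in the product form. The angle O4-Cu3-C1 is 100° in the transition structure and 88° in the product form. What about the methoxide oxygen, which you have not yet followed? At the saddle point Cu3-O4 is 1.88 Å, in the product form 1.82 Å.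

Now you are ready for the energies. OrbMol v2 was fitted to ωB97M-V/def2-TZVPD, and a small network taught at this level on similar steps corrected its electronic energies. Which spin state carries the step? All three points were calculated as singlets. Energies are gas-phase electronic energy, counted from the first minimum. Setting out from the reactant form, you face a climb of 20.6 kcal/mol to the saddle point. The barrier starts from one conformer and arrangement of the partners, and a lower one is not ruled out. And where does the walk end? The second minimum sits 5.6 kcal/mol above the first. One nitrogen of the chelating ligand is held only loosely by copper once this step has ended.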